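Notes to self on one step, as drawn: `C[C:7]#[N+:9][S-:4].COC(=O)[C:5]#[C:1]C(F)(F)F>>COC(=O)[c:5]1[c:7](C)[n:9][s:4][c:1]1C(F)(F)F`.

The forecaster pictured a linear dipole adding across the carbon-carbon triple bond of the alkyne, with C7 at one end of the dipole and S4 at the other. As drawn, from left to right, this step is a 1,3-dipolar cycloaddition of a nitrile sulfide to an alkyne. Partner A is `C[C:7]#[N+:9][S-:4]`, which bears S4, C7 and N9, and partner B is `COC(=O)[C:5]#[C:1]C(F)(F)F`, which bears C1 and C5.

What the drawing gives for free: C7 carries the methyl group, C5 the ester group and C1 the trifluoromethyl group. Two bonds form, C7-C5 and S4-C1. The product as drawn has a five-membered ring.

Now the forecaster's route to a barrier. It reasoned that the ester and trifluoromethyl groups would make the alkyne strongly electron-poor. It assumed that the methyl-bearing dipole would be comparatively electron-rich, with a high-lying occupied orbital on sulfur and carbon. The forecaster expected the flow of electrons from that orbital into the unoccupied orbital of the alkyne to lower the barrier considerably. It also judged that a fragile dipole like this one would have little stabilisation to lose. The forecaster concluded that the step should be facile.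

Next, its route to the two lengths. The forecaster mistook the carbon end of the dipole for the more nucleophilic end, which in a nitrile sulfide is the sulfur. It also thought, mistakenly, that C5 should carry the larger coefficient of the unoccupied orbital of the alkyne, whereas the ester group favours the far carbon, C1. The forecaster expected C7-C5 to be the shorter new bond at the transition state. It argued that the large, soft sulfur end would make a longer contact with C1, since bonds to sulfur should be intrinsically longer.

Last, the look of the transition state. The forecaster inferred from the facile, strongly exothermic step that the transition state should resemble the reactants. It pictured both new bonds as still long at that point, and so expected an early transition state.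

Now the calculation. The path has a single stage. A convention for everything below: energies are given in electronic energy with zero-point energy at ωB97M-V/def2-TZVP//B3LYP-D3(BJ)/def2-SVP in the gas phase, unless something else is named, and a barrier is counted from the separated molecules.

How high is the climb? The calculation gives a 2.4 kcal/mol barrier in electronic energy with zero-point energy above the separated molecules at ωB97M-V/def2-TZVP//B3LYP-D3(BJ)/def2-SVP in the gas phase. The blind forecast of 9.0 kcal/mol for the barrier in electronic energy with zero-point energy above the separated molecules at ωB97M-V/def2-TZVP//B3LYP-D3(BJ)/def2-SVP in the gas phase was 6.6 kcal/mol too high.

What goes into that climb at the saddle point? Getting each partner into its transition-state geometry costs energy, and here the electronic distortion energy of partner A at B3LYP-D3(BJ)/def2-SVP in the gas phase, 9.0 kcal/mol, and that of partner B, 9.8 kcal/mol, are about the same. Against those two costs stands an electronic interaction energy of -20.5 kcal/mol between the two distorted partners at the transition state at B3LYP-D3(BJ)/def2-SVP in the gas phase.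

For the whole step, the computed figure is a reaction energy in electronic energy with zero-point energy between the separate, relaxed molecules of the two sides at ωB97M-V/def2-TZVP//B3LYP-D3(BJ)/def2-SVP in the gas phase that comes to -89.7 kcal/mol.

On to the geometry, carbon end of the dipole to begin with. The optimised structure has C7-C5 measuring 2.50 Å at the transition state. The forecast of 2.25 Å for C7-C5 was 0.25 Å too short. For scale, take C7-C5 measuring 1.45 Å at the product end of the path.

Then the sulfur end, where the saddle point shows S4-C1 measuring 2.52 Å at the transition state. The forecast of 2.60 Å for S4-C1 was 0.08 Å too long, which counts as a hit. The matching figure for scale is S4-C1 measuring 1.72 Å at the product end of the path.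

Electrons next, and a convention to note down before any of it: the charges are IAO charges and the bond orders are of Wiberg's kind, in the IAO basis, at B3LYP-D3(BJ)/def2-SVP. The charges are worth reading in pairs, atom by atom. On partner A, the pair for sulfur is S4 with a charge of -0.15 e at the reactant end of the path beside S4 with a charge of 0.09 e at the transition state. For its carbon end the pair is C7 with a charge of 0.13 e at the reactant end of the path beside C7 with a charge of 0.17 e at the transition state. On partner B, the ester-bearing carbon gives C5 with a charge of -0.03 e at the reactant end of the path beside C5 with a charge of -0.10 e at the transition state. The carbon with the trifluoromethyl group gives C1 with a charge of -0.03 e at the reactant end of the path beside C1 with a charge of -0.09 e at the transition state.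

How far have the bonds come at the saddle point? The new contacts show C7-C5 with a bond order of 0.15 and S4-C1 with a bond order of 0.29. The bonds drawn as triple in the two partners show C7-N9 with a bond order of 2.29 and C5-C1 with a bond order of 2.47. In terms of progress, C7-C5 stands at 13% of its change in bond order. Likewise, S4-C1 stands at 24% of its change in bond order. Over the pair, the two forming bonds have made 18% of their change in bond order on average.

The blind forecast that the transition state would be early holds: this is an early transition state.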